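`CO[B:2](OC)[C@H:4]1[CH:8]=[CH:6][CH:7]=[C:9]1c1ccncc1`

The saturated ring carbon C4 carries one hydrogen and the boron atom B2, which in turn bears two methoxy groups. Its ring neighbour C9 carries a pyridyl group and stands at one end of the diene, and its other ring neighbour C8 bears one hydrogen and stands at the other end. As drawn, the reaction is `CO[B:2](OC)[C@H:4]1[CH:8]=[CH:6][CH:7]=[C:9]1c1ccncc1>>CO[B:2](OC)[C@@H:8]1[CH:4]=[C:9](c2ccncc2)[CH:7]=[CH:6]1`. As drawn, from left to right, this step is a [1,5]-sigmatropic shift of a boryl group around a cyclopentadiene ring. B2-C8 forms and B2-C4 breaks; C4-C9 and C6-C7 each rise to a double bond, and C8-C6 and C7-C9 each drop to a single bond.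

The forecaster pictured a bridged transition state in which the empty p orbital on boron would interact with both C4 and C8. It reasoned that the migrating group would have to accept density from the developing allylic fragment. The forecaster argued that the oxygen lone pairs of the methoxy groups would partly fill the empty orbital and make the bridged geometry less accessible. For the reactant, extended conjugation of the pyridyl group with the full diene would be a gain, and the boryl group on the neighbouring C4 would be a cost. In the product, the internal position of the pyridyl-bearing carbon should be slightly less favourable for conjugation. The forecaster judged that a ring atom between boron and the aryl carbon would bring relief. The forecaster concluded that these effects would nearly cancel and that the product would lie slightly above the reactant.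

For the energies that follow, the level is ωB97M-V/def2-TZVP//B3LYP-D3(BJ)/def2-SVP in the gas phase and the energies are given in electronic energy, unless something else is named; a barrier is counted from the reactant at its lowest located minimum. The climb to the saddle point comes out as a barrier of 14.4 kcal/mol in electronic energy above the reactant at its lowest located minimum at ωB97M-V/def2-TZVP//B3LYP-D3(BJ)/def2-SVP in the gas phase. The blind forecast of 22.0 kcal/mol for the barrier in electronic energy above the reactant at its lowest located minimum at ωB97M-V/def2-TZVP//B3LYP-D3(BJ)/def2-SVP in the gas phase was 7.6 kcal/mol too high. The zero-point correction brings a barrier of 13.5 kcal/mol in electronic energy with zero-point energy above the reactant at its lowest located minimum at ωB97M-V/def2-TZVP//B3LYP-D3(BJ)/def2-SVP in the gas phase. Enthalpy brings a barrier of 13.1 kcal/mol in enthalpy above the reactant at its lowest located minimum at ωB97M-V/def2-TZVP//B3LYP-D3(BJ)/def2-SVP in the gas phase. Harmonic free energy gives a barrier of 14.1 kcal/mol in free energy (harmonic, 1 atm) above the reactant at its lowest located minimum at ωB97M-V/def2-TZVP//B3LYP-D3(BJ)/def2-SVP in the gas phase.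

The treatment of low modes after Grimme places the entropy of each vibration between that of a harmonic oscillator and that of a free rotor, closer to the rotor the softer the vibration, while zero-point energy and enthalpy stay harmonic. This treatment gives a barrier of 14.0 kcal/mol in free energy (low modes after Grimme, 1 atm) above the reactant at its lowest located minimum at ωB97M-V/def2-TZVP//B3LYP-D3(BJ)/def2-SVP in the gas phase. A change of standard state brings a barrier of 14.1 kcal/mol in free energy (harmonic, 1 M) above the reactant at its lowest located minimum at ωB97M-V/def2-TZVP//B3LYP-D3(BJ)/def2-SVP in the gas phase. The same change with the treatment of low modes brings a barrier of 14.0 kcal/mol in free energy (low modes after Grimme, 1 M) above the reactant at its lowest located minimum at ωB97M-V/def2-TZVP//B3LYP-D3(BJ)/def2-SVP in the gas phase.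

The count may also begin at the structure from which the path itself starts, and there the calculation has a barrier of 14.3 kcal/mol in electronic energy above the minimum at the reactant end of the path at ωB97M-V/def2-TZVP//B3LYP-D3(BJ)/def2-SVP in the gas phase.

Where does the step lead? The path has a reaction energy in electronic energy between the minima at the two ends of the path at ωB97M-V/def2-TZVP//B3LYP-D3(BJ)/def2-SVP in the gas phase that comes to 2.4 kcal/mol. It also has a reaction energy in electronic energy between the minima at the two ends of the path at B3LYP-D3(BJ)/def2-SVP in the gas phase that comes to 3.6 kcal/mol. The step shows a reaction energy in electronic energy between the separate, relaxed molecules of the two sides at ωB97M-V/def2-TZVP//B3LYP-D3(BJ)/def2-SVP in the gas phase that comes to 2.4 kcal/mol. The blind forecast of 0.5 kcal/mol for the reaction energy in electronic energy between the separate, relaxed molecules of the two sides at ωB97M-V/def2-TZVP//B3LYP-D3(BJ)/def2-SVP in the gas phase was 1.9 kcal/mol too low, which counts as a hit.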